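Student: When a paper quotes a barrier for this cyano shift, how far does the number depend on the level it was taken at?

Tutor: Let us begin with the molecule itself, `[H]/[O+:1]=[C-:9]/[O:2][C:4]#N`. The carbon C9 is drawn with a formal negative charge and has two oxygen neighbours. One of them, O1, carries a hydrogen and a formal positive charge, and it is drawn with a double bond to C9. The other, O2, is singly bonded to C9 and holds the cyano group through its carbon C4. So C4 sits one atom away from C9, with O2 between them.

The product is `N#[C:4][C:9](=[O:2])[OH:1]`. Here C4 is attached directly to C9, O2 is the doubly bonded oxygen of the acid group, and O1 is its hydroxyl oxygen. Reading one drawing against the other gives the changes. C9-C4 forms. C4-O2 breaks. C9-O1 drops to a single bond, and C9-O2 rises to a double bond. The nitrogen end of the cyano group and the hydrogen on O1 stay where they are.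

For the cyano carbon to pass from O2 to C9, it has to be in contact with both at the saddle point. The three atoms C9, O2 and C4 form a ring there, and the changing bond C9-O1 lies outside that ring.

The saddle point and the minima on both sides of it were optimised at B3LYP-D3(BJ)/def2-SVP; each of the other levels is a single point on those structures. What is open, then? How high is the barrier at the level of the optimisation? What does each of the other levels give for it? How does the energy of the whole step come out? Before any energy, the convention: energies are given in electronic energy at B3LYP-D3(BJ)/def2-SVP in the gas phase, unless something else is named, and a barrier is counted from the minimum at the reactant end of the path.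

Taking the barriers in turn, the barrier in electronic energy above the minimum at the reactant end of the path in the gas phase, always with the saddle point and the minima on both sides as optimised at B3LYP-D3(BJ)/def2-SVP, comes to 32.4 kcal/mol at B3LYP-D3(BJ)/def2-SVP, 32.5 kcal/mol at B3LYP/def2-SVP, 35.7 kcal/mol at M06-2X/def2-TZVP and 35.6 kcal/mol at ωB97M-V/def2-TZVP.

Next the energy of the step as a whole. At the level of the optimisation the step has a reaction energy of -58.5 kcal/mol in electronic energy between the minima at the two ends of the path at B3LYP-D3(BJ)/def2-SVP in the gas phase. With the dispersion term left out one finds a reaction energy of -57.9 kcal/mol in electronic energy between the minima at the two ends of the path at B3LYP/def2-SVP//B3LYP-D3(BJ)/def2-SVP in the gas phase. The third level yields a reaction energy of -54.3 kcal/mol in electronic energy between the minima at the two ends of the path at M06-2X/def2-TZVP//B3LYP-D3(BJ)/def2-SVP in the gas phase. The fourth comes to a reaction energy of -55.4 kcal/mol in electronic energy between the minima at the two ends of the path at ωB97M-V/def2-TZVP//B3LYP-D3(BJ)/def2-SVP in the gas phase.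

Now your question proper, the shifts of the barrier, in the same order of levels. As for the dispersion term, at B3LYP-D3(BJ)/def2-SVP, in electronic energy, the D3(BJ) dispersion term moves the barrier, counted from the minimum at the reactant end of the path, by 0.1 kcal/mol, which counts as about the same. Then, in electronic energy in the gas phase, the change from B3LYP-D3(BJ)/def2-SVP to M06-2X/def2-TZVP//B3LYP-D3(BJ)/def2-SVP raises the barrier, counted from the minimum at the reactant end of the path, by 3.3 kcal/mol. Finally, in electronic energy in the gas phase, the change from B3LYP-D3(BJ)/def2-SVP to ωB97M-V/def2-TZVP//B3LYP-D3(BJ)/def2-SVP raises the barrier, counted from the minimum at the reactant end of the path, by 3.2 kcal/mol.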